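Start with the drawing, as any synthetic chemist would: `CC#[C-:6].C[C:9](=[O:4])/[CH:1]=[CH:5]/C(F)(F)F>>CC#[C:6][C@H:5](C(F)(F)F)/[CH:1]=[C:9](/C)[O-:4]`. In the ketone, C5 carries the trifluoromethyl group and a double bond to C1. C1 is joined to C9, the carbonyl carbon, which also bears a methyl group and the oxygen O4. The other partner is the propynyl anion, with its formal negative charge on the end carbon C6 and a methyl group at the other end of the triple bond. Comparing the two sides, C6-C5 is the one bond that forms, and none breaks. C5-C1 drops to a single bond, C1-C9 rises to a double bond, and C9-O4 drops to a single bond, which leaves the formal negative charge on O4.

As drawn, from left to right, this step is a conjugate addition to an unsaturated carbonyl compound.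

The forecaster reasoned that the trifluoromethyl group and the carbonyl group would together turn the alkene into an electrophile. It reasoned that a bare alkynyl carbanion should attack readily even in a polar medium. The forecaster judged that the only cost of the approach would be desolvation of the charge and pyramidalisation at C5. The forecaster argued that the overall gain would come mostly from a sigma bond replacing a pi bond. The forecaster mistakenly thought that moving the charge from C6 onto O4, C1 and C9 would matter little to intrinsic stability, though such an enolate is intrinsically much better stabilised than the propynyl anion. It expected lost conjugation and weaker solvation of the spread-out anion to give back part of that gain. The forecaster concluded that the addition should start easily and should run clearly downhill.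

To put figures on this, what follows is electronic energy at ωB97M-V/def2-TZVP on geometries from B3LYP-D3(BJ)/ma-def2-SVP (with p functions on hydrogen) in a conductor-like polarizable continuum model of dimethyl sulfoxide wherever nothing else is named, with each barrier counted from the separated molecules; the geometries were optimised in that medium too. The addition faces a barrier in electronic energy above the separated molecules at ωB97M-V/def2-TZVP//B3LYP-D3(BJ)/ma-def2-SVP (with p functions on hydrogen) in a conductor-like polarizable continuum model of dimethyl sulfoxide that comes to 5.1 kcal/mol. For the climb, the blind forecast of 6.0 kcal/mol for the barrier in electronic energy above the separated molecules at ωB97M-V/def2-TZVP//B3LYP-D3(BJ)/ma-def2-SVP (with p functions on hydrogen) in a conductor-like polarizable continuum model of dimethyl sulfoxide lies 0.9 kcal/mol over the calculated value and counts as a hit.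

That bare figure is only the first kind of energy a chemist can quote. With zero-point energy included, the step has a barrier in electronic energy with zero-point energy above the separated molecules at ωB97M-V/def2-TZVP//B3LYP-D3(BJ)/ma-def2-SVP (with p functions on hydrogen) in a conductor-like polarizable continuum model of dimethyl sulfoxide that comes to 5.5 kcal/mol. Enthalpy gives a barrier in enthalpy above the separated molecules at ωB97M-V/def2-TZVP//B3LYP-D3(BJ)/ma-def2-SVP (with p functions on hydrogen) in a conductor-like polarizable continuum model of dimethyl sulfoxide that comes to 5.5 kcal/mol. The quantity that governs how fast a step runs is the full thermal cost of reaching the saddle point from the starting molecules at a given temperature. Moving to that quantity, the step shows a barrier in free energy (harmonic, 1 atm) above the separated molecules at ωB97M-V/def2-TZVP//B3LYP-D3(BJ)/ma-def2-SVP (with p functions on hydrogen) in a conductor-like polarizable continuum model of dimethyl sulfoxide that comes to 14.6 kcal/mol. Treating the low modes differently, the step shows a barrier in free energy (low modes after Grimme, 1 atm) above the separated molecules at ωB97M-V/def2-TZVP//B3LYP-D3(BJ)/ma-def2-SVP (with p functions on hydrogen) in a conductor-like polarizable continuum model of dimethyl sulfoxide that comes to 16.2 kcal/mol. Changing the standard state, the harmonic treatment gives a barrier in free energy (harmonic, 1 M) above the separated molecules at ωB97M-V/def2-TZVP//B3LYP-D3(BJ)/ma-def2-SVP (with p functions on hydrogen) in a conductor-like polarizable continuum model of dimethyl sulfoxide that comes to 12.7 kcal/mol, and the low-mode treatment gives a barrier in free energy (low modes after Grimme, 1 M) above the separated molecules at ωB97M-V/def2-TZVP//B3LYP-D3(BJ)/ma-def2-SVP (with p functions on hydrogen) in a conductor-like polarizable continuum model of dimethyl sulfoxide that comes to 14.3 kcal/mol.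

Then the method itself comes into question. Keeping the structures of the saddle point and of the minima on both sides as B3LYP-D3(BJ)/ma-def2-SVP (with p functions on hydrogen) gave them, the barrier in electronic energy above the separated molecules in a conductor-like polarizable continuum model of dimethyl sulfoxide is 2.5 kcal/mol at B3LYP-D3(BJ)/ma-def2-SVP (with p functions on hydrogen), 3.3 kcal/mol at B3LYP-D3(BJ)/def2-TZVP, 4.3 kcal/mol at M06-2X/def2-TZVP, 6.2 kcal/mol at ωB97X-D/def2-TZVP and 5.1 kcal/mol at ωB97M-V/def2-TZVP.

The medium comes last. Going from the gas phase to a conductor-like polarizable continuum model of dichloromethane at B3LYP-D3(BJ)/ma-def2-SVP (with p functions on hydrogen), both on the geometries optimised in a conductor-like polarizable continuum model of dimethyl sulfoxide, in electronic energy, raises the barrier, counted from the separated molecules, by 16.8 kcal/mol. Taking the next medium, going from the gas phase to a conductor-like polarizable continuum model of dimethyl sulfoxide at B3LYP-D3(BJ)/ma-def2-SVP (with p functions on hydrogen), both on the geometries optimised in a conductor-like polarizable continuum model of dimethyl sulfoxide, in electronic energy, raises the barrier, counted from the separated molecules, by 18.5 kcal/mol. For the third, going from the gas phase to a conductor-like polarizable continuum model of water at B3LYP-D3(BJ)/ma-def2-SVP (with p functions on hydrogen), both on the geometries optimised in a conductor-like polarizable continuum model of dimethyl sulfoxide, in electronic energy, raises the barrier, counted from the separated molecules, by 18.7 kcal/mol.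

Now to where the step leads. The path ends with a reaction energy of -32.8 kcal/mol in electronic energy between the minima at the two ends of the path at ωB97M-V/def2-TZVP//B3LYP-D3(BJ)/ma-def2-SVP (with p functions on hydrogen) in a conductor-like polarizable continuum model of dimethyl sulfoxide. The path also carries a reaction energy of -35.8 kcal/mol in electronic energy between the minima at the two ends of the path at B3LYP-D3(BJ)/ma-def2-SVP (with p functions on hydrogen) in a conductor-like polarizable continuum model of dimethyl sulfoxide. The calculation also has a reaction energy of -36.2 kcal/mol in electronic energy between the separate, relaxed molecules of the two sides at ωB97M-V/def2-TZVP//B3LYP-D3(BJ)/ma-def2-SVP (with p functions on hydrogen) in a conductor-like polarizable continuum model of dimethyl sulfoxide. The blind forecast of -28.0 kcal/mol for the reaction energy in electronic energy between the separate, relaxed molecules of the two sides at ωB97M-V/def2-TZVP//B3LYP-D3(BJ)/ma-def2-SVP (with p functions on hydrogen) in a conductor-like polarizable continuum model of dimethyl sulfoxide lies 8.2 kcal/mol over the calculated value.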